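Groups on and next to the reacting atoms, straight from the drawing, for this reaction: `c1cncc([C:8]([CH:2]=[C:6]=[O:10])=[O:7])c1.C[C:9](C(F)(F)F)=[O:3]>>C[C@:9]1(C(F)(F)F)[O:7][C:8](c2cccnc2)=[CH:2][C:6](=[O:10])[O:3]1`. As drawn, from left to right, this step is a [4+2] cycloaddition of an alpha-oxoketene with a carbonyl compound to a 1,3-dioxin-4-one.

Start with `c1cncc([C:8]([CH:2]=[C:6]=[O:10])=[O:7])c1`. C8 is a ketone carbon: it carries O7 through a double bond, a pyridine ring attached at the ring carbon meta to the ring nitrogen, and C2. C2 bears one hydrogen and links C8 to C6. C6 is the ketene carbon, with double bonds to C2 and to O10 and no substituent of its own. The four atoms O7, C8, C2 and C6 make an open chain, with O7 and C6 as its ends. In `C[C:9](C(F)(F)F)=[O:3]` the carbonyl carbon C9 carries a methyl group and a trifluoromethyl group, and O3 is its carbonyl oxygen. C9 and O3 are the two atoms this molecule brings to the new ring. No hydrogen moves in this step.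

Two bonds form: O7-C9, from the ketone oxygen to the carbonyl carbon of the other molecule, and C6-O3, from the ketene carbon to the carbonyl oxygen of the other molecule. O7-C8, C2-C6 and C9-O3 each drop to a single bond, and C8-C2 rises to a double bond. New in the product is a six-membered ring with two oxygens in it, O7 and O3. C9 is now a stereocentre bearing both ring oxygens, the methyl group and the trifluoromethyl group. C8 bears the pyridine ring, and C6 carries the ring oxygen O3 beside the carbonyl oxygen O10.

Geometries from B3LYP-D3(BJ)/def2-SVP; on them electronic energies in the gas phase, barriers from the complex of the two partners. Counted from the separated molecules this step's barrier at B3LYP-D3(BJ)/def2-SVP is negative, -4.2 kcal/mol: the two first bind to a complex 9.4 kcal/mol below them, and the saddle point still lies below where they started; so the barriers here count from that complex. The depth of the complex is no sharp number here: in a double-zeta basis close partners borrow each other's basis functions, and that lowers both the complex and the transition state by a few kcal/mol against the separated molecules. At B3LYP-D3(BJ)/def2-SVP this step's barrier is 5.2 kcal/mol, at B3LYP-D3(BJ)/def2-TZVP 7.6 kcal/mol: a move by +2.4 kcal/mol. That move has a median of +1.7 kcal/mol in its class (248 steps computed alike) and runs from +0.8 kcal/mol to +2.4 kcal/mol in eight of ten: this step lies at the upper edge of that span. In eight of ten or more of these steps the class's median, added to the barrier at B3LYP-D3(BJ)/def2-SVP, gave the barrier at B3LYP-D3(BJ)/def2-TZVP to within 0.9 kcal/mol: on a next step of the class computed alike allow for that much. For this step too the sum came within the allowance: 6.9 kcal/mol, 0.7 kcal/mol from its barrier at B3LYP-D3(BJ)/def2-TZVP; taken as it is, the barrier at B3LYP-D3(BJ)/def2-SVP misses that at B3LYP-D3(BJ)/def2-TZVP by 2.4 kcal/mol; this step is itself among the 248 steps counted.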